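The bonds to break and the bonds to make are what we write on the board, and all of them sit in `C[C@]1(C(F)(F)F)C[C@@H:6]2[N:8]=[N:7][C@H:2]1[CH:3]=[N:4]2>>C[C@]1(C(F)(F)F)C[CH:6]=[N:4][CH:3]=[CH:2]1.[N:7]#[N:8]`. Two bonds break, C2-N7 and N8-C6. Every other change is a change of order between atoms already joined: C2-C3 rises to a double bond, C6-N4 rises to a double bond, N4-C3 drops to a single bond, and N7-N8 rises to a triple bond.

Let us read the reactant slowly. C2 and C6 are the two bridgehead carbons, and three bridges of two atoms each run between them. One bridge is the nitrogen pair N7 and N8, one is the pair C3 and N4, and the third is a methylene carbon, bonded to C6, with a quaternary carbon, bonded to C2. That quaternary carbon carries a methyl group and the trifluoromethyl group, and none of the bonds on our list touches it. C2, C3 and C6 each carry one hydrogen. Any two of the three bridges, with the two bridgehead carbons, make a six-membered ring. In the drawn product a single six-membered ring remains, with one nitrogen in it, and dinitrogen stands apart as a molecule of its own.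

As drawn, from left to right, this step is a retro-Diels-Alder loss of dinitrogen from the bicyclic adduct of an azine and an alkene.

So we put our questions on the board. Where on the path does the transition state lie? Do the two breaking bonds change together, or one after the other? How high is the climb, and what energy separates the two ends?

Before we walk the path, a word of convention: the level is B3LYP-D3(BJ)/def2-SVP in the gas phase and the energies are given in electronic energy, unless something else is named; a barrier is counted from the minimum at the reactant end of the path. Likewise, the bond orders are of Wiberg's kind, in the IAO basis and the charges are IAO charges.

Our eyes go to the two carbon-nitrogen bonds that tie the nitrogen pair to the ring, C2-N7 and N8-C6, and to the energy beside them. In the calculation, at 25% of the stretch of the path in which the bonds change the electronic energy at B3LYP-D3(BJ)/def2-SVP in the gas phase is 7.6 kcal/mol above the minimum at the reactant end of the path, with C2-N7 at 1.86 Å (bond order 0.57), N8-C6 at 1.77 Å (0.61).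

Now we turn to the saddle point itself. The transition state comes at 27% of the stretch of the path in which the bonds change, and judged by how far the bond changes have come, the transition state is early. For its height we get a barrier in electronic energy above the minimum at the reactant end of the path at B3LYP-D3(BJ)/def2-SVP in the gas phase that comes to 7.7 kcal/mol. Beside it stands a barrier in electronic energy above the minimum at the reactant end of the path at ωB97M-V/def2-TZVP//B3LYP-D3(BJ)/def2-SVP in the gas phase that comes to 11.0 kcal/mol.

What about the two breaking bonds at that saddle point? At the transition state, C2-N7 and N8-C6 are about equally far along. Now we take each bond on its own. C2-N7 is half changed at 33% of the stretch of the path in which the bonds change, and N8-C6 is half changed at 35% of that stretch. As for the profile as a whole, the path runs in one stage.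

Next we look again at the same two carbon-nitrogen distances and their bond orders, and at the energy that goes with them. At our second stop, at 51% of the stretch of the path in which the bonds change the electronic energy at B3LYP-D3(BJ)/def2-SVP in the gas phase is 0.5 kcal/mol below the minimum at the reactant end of the path, with C2-N7 at 2.12 Å (bond order 0.24), N8-C6 at 2.05 Å (0.26). At 51% of that stretch the path is not yet at its end: the energy there lies 33.3 kcal/mol above the minimum at the product end of the path. The step has a -33.8 kcal/mol reaction energy in electronic energy between the minima at the two ends of the path at B3LYP-D3(BJ)/def2-SVP in the gas phase.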